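`CC[C@:9]1(C2OCCO2)[CH2:6][C:2](=O)[O:3]1>>CC[C:9](C1OCCO1)=[O:3].O=[C:2]=[CH2:6]`

`CC[C@@:9]1(c2ccccc2OC)[CH2:6][C:2](=O)[O:3]1>>CC[C:9](c1ccccc1OC)=[O:3].O=[C:2]=[CH2:6]`

The two reactions shown share their class: either one, taken from left to right as drawn, is a [2+2] cycloreversion of a beta-lactone to a ketene and a carbonyl compound.

The 1,3-dioxolan-2-yl member and the 2-methoxyphenyl member share one reacting core: a four-membered ring of C9, C6, C2 and O3, in which C6 is a methylene carbon, C2 carries the carbonyl oxygen outside the ring, and C9 carries an ethyl group. One molecule stands on the left-hand side of each reaction and two on the right-hand side. One of these two is ketene, which holds C6 and C2 and is the same molecule for both members. The other is a carbonyl compound, which holds C9 and O3.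

Two ring bonds break, C6-C9 and O3-C2, and the ring is gone on the right-hand side. C9-O3 rises to a double bond, and C6-C2 rises to a double bond.

The one group that is changed stands on C9. In the 1,3-dioxolan-2-yl member it is a five-membered ring with two oxygens, joined to C9 through the carbon between those oxygens. In the 2-methoxyphenyl member it is a benzene ring joined to C9 through one ring carbon, with the methoxy group on the neighbouring ring carbon. On the left-hand side, then, the group stands directly on an atom whose bonds change, with C6 and O3 one atom further off and C2 beyond them. On the right-hand side it stands on the carbonyl carbon C9, in the molecule that holds O3.

The four numbers rest on the structures optimised in the gas phase; reaction energies are ranked with their signs, the more negative being the lower, and not ranked at 1.0 kcal/mol or less apart; the level B3LYP-D3(BJ)/def2-SVP and electronic energy are common to the four reaction energies; right-hand side less left-hand side, taken between the separate, relaxed molecules of the two sides: that is either member's reaction energy.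

The 1,3-dioxolan-2-yl member's reaction energy in the gas phase amounts to 33.3 kcal/mol, the 2-methoxyphenyl member's to 28.5 kcal/mol; the two differ by 4.8 kcal/mol, with the 2-methoxyphenyl member the lower.

The reaction energies in a conductor-like polarizable continuum model of toluene are 32.9 kcal/mol (the 1,3-dioxolan-2-yl member) and 28.3 kcal/mol (the 2-methoxyphenyl member); the 2-methoxyphenyl member's reaction energy is the lower of the two, by 4.6 kcal/mol.

Subtracting the 1,3-dioxolan-2-yl member's reaction energy from the 2-methoxyphenyl member's gives the energy of a formal exchange: the 2-methoxyphenyl member's reaction forwards, the 1,3-dioxolan-2-yl member's backwards.

The 1,3-dioxolan-2-yl member's reaction energy shifts by -0.4 kcal/mol between the gas phase and the conductor-like model of toluene; the 2-methoxyphenyl member's shifts by -0.2 kcal/mol; that takes the difference from -4.8 kcal/mol to -4.6 kcal/mol: a change of 0.2 kcal/mol.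

From 138 reactions of this class 170 pairs were formed and counted: 0.2 kcal/mol is the median size of a difference's change, 0.2 kcal/mol that of a reaction energy's shift; in eight pairs out of ten the change is 0.5 kcal/mol or less; of 136 pairs with a lower member in the gas phase, that member is still the lower in the conductor-like model of toluene in 135, the other one in none, and the call is too close in 1; this pair was itself counted.

Given a further pair from this class, the difference in the gas phase serves as the estimate in the conductor-like model of toluene, to within 0.5 kcal/mol eight times out of ten; the ranking is kept in 135 of 136 ranked pairs; here the difference is no steadier than a single reaction energy, whose median shift is 0.2 kcal/mol against 0.2 kcal/mol; the accuracy of the continuum model is not what these counts test.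

In this pair the difference changes by 0.2 kcal/mol, within the rule's 0.5 kcal/mol; the 2-methoxyphenyl member stays the lower member, in the gas phase and in the conductor-like model of toluene.

How often such an estimate holds was counted on some computed cases of the class; for further cases it may hold less often.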